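Student: How much does the barrier of this hydrogen shift move when the level of theory is changed?

Tutor: Begin with the bonds. In `N[c:2]1[n:9][nH:4]c[cH:5]1` the hydrogen H5 sits on the ring carbon C5. In `N[C@H:2]1[N-:9][NH:4]C=[C+:5]1` it sits on the neighbouring ring carbon C2, the one that carries the amino group. So C2-H5 forms and C5-H5 breaks, and that is all the drawn structures ask for in new and lost bonds. C2 and C5 are joined to each other in the five-membered ring, so the hydrogen passes from one atom to its direct neighbour. At the saddle point the reacting atoms C2, H5 and C5 form a ring of three atoms.

Now look at what the product is as drawn. C5 is left with a formal positive charge. N9, the ring nitrogen next to C2, bears a formal negative charge. C2 has become a carbon with four single bonds. The reactant as drawn has no formal charges at all.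

Two questions are open. How high is the climb to the saddle point, and how high above the reactant does the product lie? A word on conventions comes before any number: what follows is electronic energy at B3LYP-D3(BJ)/def2-SVP in the gas phase wherever nothing else is named, with each barrier counted from the minimum at the reactant end of the path. For the climb, the calculation gives a 92.6 kcal/mol barrier in electronic energy above the minimum at the reactant end of the path at B3LYP-D3(BJ)/def2-SVP in the gas phase. For the product end, it gives a reaction energy of 92.2 kcal/mol in electronic energy between the minima at the two ends of the path at B3LYP-D3(BJ)/def2-SVP in the gas phase.

Now your question. The structures are kept as they were optimised throughout. What happens when the dispersion term is taken away? The calculation then gives a 92.7 kcal/mol barrier in electronic energy above the minimum at the reactant end of the path at B3LYP/def2-SVP//B3LYP-D3(BJ)/def2-SVP in the gas phase. Stated as a shift, at B3LYP-D3(BJ)/def2-SVP, in electronic energy, the D3(BJ) dispersion term moves the barrier, counted from the minimum at the reactant end of the path, by 0.2 kcal/mol, which counts as about the same. The product end comes out as a reaction energy of 92.4 kcal/mol in electronic energy between the minima at the two ends of the path at B3LYP/def2-SVP//B3LYP-D3(BJ)/def2-SVP in the gas phase.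

What does the remaining level give? Here the calculation yields a 92.5 kcal/mol barrier in electronic energy above the minimum at the reactant end of the path at M06-2X/def2-TZVP//B3LYP-D3(BJ)/def2-SVP in the gas phase, and next to it stands a reaction energy of 92.2 kcal/mol in electronic energy between the minima at the two ends of the path at M06-2X/def2-TZVP//B3LYP-D3(BJ)/def2-SVP in the gas phase. As for the shift you asked about, set against B3LYP-D3(BJ)/def2-SVP, M06-2X/def2-TZVP//B3LYP-D3(BJ)/def2-SVP moves the barrier, counted from the minimum at the reactant end of the path, by 0.1 kcal/mol, which counts as about the same, both in electronic energy in the gas phase.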